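`FC(F)c1cn[c:4]([N:8]=[N+:3]=[N-:1])[n:6]c1`

Which bonds have to be made and broken among C4, N8, N3, N1 and N6 in `FC(F)c1cn[c:4]([N:8]=[N+:3]=[N-:1])[n:6]c1>>FC(F)c1cn[c:4]2[n:8][n:3][n:1][n:6]2c1`?

As drawn, from left to right, this step is an azide-tetrazole ring closure.

Which bond is new? N6-N1 forms, and it links the end nitrogen of the azide chain to a nitrogen of the ring. As drawn, the step breaks no bond.

What is the molecule on the left? It is a pyrimidine: a six-membered ring with two nitrogens, N6 and an unlabelled one, both bonded to C4. C4 carries the azide group through N8, and the chain runs from N8 through N3 to N1. The drawing puts a formal plus charge on N3 and a formal minus charge on N1. The ring carbon across from C4 bears a difluoromethyl group.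

What do the two reacting nitrogens carry on the left? N1 has N3 as its sole neighbour. N6 has two neighbours, C4 and a ring carbon bearing hydrogen.

What is the molecule on the right? It is a neutral fused bicycle with no formal charges as drawn. A five-membered ring of C4, N8, N3, N1 and N6 shares C4 and N6 with the six-membered ring. N6 now has three neighbours, with N1 as the third.

All energies are electronic energies in the gas phase; both levels are run on one set of geometries, from B3LYP-D3(BJ)/def2-SVP; reaction energies are differences between the reactant and the product, each at its lowest located minimum. From B3LYP/def2-SVP to B3LYP-D3(BJ)/def2-SVP this step's reaction energy goes from 7.7 kcal/mol to 6.9 kcal/mol; the shift is -0.8 kcal/mol. In this class, with 401 steps counted, the shift has a median of -0.8 kcal/mol, eight of ten from -1.2 kcal/mol to -0.3 kcal/mol; among those counted, this step lies inside that span. With a further step of this class in hand, the class's rule gives that step's reaction energy at B3LYP-D3(BJ)/def2-SVP as the one at B3LYP/def2-SVP less 0.8 kcal/mol, allowing 0.5 kcal/mol, as far as that span reaches from the median; it is the shift's spread that the margin measures: how near either level comes to the true value is another matter. On this step 7.7 kcal/mol less 0.8 kcal/mol gives 6.9 kcal/mol, which is the value computed at B3LYP-D3(BJ)/def2-SVP to the tenth.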